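As drawn in `C=[C:5](C)[CH2:2][NH:6][CH:1]=O>>[NH:6]=[CH2:2].C=[C:5](C)[CH:1]=O`, the reactant is a secondary formamide. The formyl carbon C1 carries its oxygen and one hydrogen and is bonded to N6. N6 carries one hydrogen. The methylene carbon C2 links N6 to C5, the internal carbon of a terminal alkene, and C5 also carries a methyl group. A carbon-carbon bond forms, a carbon-carbon bond breaks, a carbon-nitrogen bond breaks and a carbon-nitrogen single bond becomes a double bond: this pattern the step shares with the other members of its class, steps that start from one molecule, all from two public data sets, all recomputed at one level. The sorting looks at the changing bonds and at which of them share an atom, at nothing beyond in the molecule; the members hold up to 10 non-hydrogen atoms. In the reactant the reacting atoms make an open chain running from C1 through N6 and C2 to C5, and the two ends of that chain are the carbons that become bonded. C5-C1 forms, joining the formyl carbon directly to the alkene carbon. C2-C5 breaks, which parts the methylene carbon from the alkene carbon. N6-C1 breaks, which parts the nitrogen from the formyl carbon. C2-N6 rises to a double bond. At the saddle point, C1, N6, C2 and C5 form a ring of four atoms. One molecule gives two: the imine `[CH2:2]=[NH:6]`, in which C2 bears two hydrogens and N6 bears one, and the unsaturated aldehyde `C=[C:5](C)[CH:1]=O`, in which the formyl carbon C1 is bonded to C5 in the place that C2 held. Measured from the minimum at the reactant end of the path, the two barriers share one level, B3LYP-D3(BJ)/def2-SVP, which also gave geometries and harmonic frequencies; the gas counts as ideal, 1 atm, 298.15 K; in this class one molecule passes through the saddle point. A free energy of activation holds more than the electronic barrier: the changes in zero-point energy and thermal enthalpy, and the entropy change times minus the temperature. This step's barrier is 96.3 kcal/mol in electronic energy and 93.7 kcal/mol in free energy: a correction of -2.6 kcal/mol. The class is counted over 151 steps: their median correction is -3.0 kcal/mol, and four in five of them fall between -4.1 kcal/mol and -1.5 kcal/mol; the step told here lies inside that range. A margin of 1.5 kcal/mol around the electronic barrier less 3.0 kcal/mol took in at least four in five of these steps: keep it for a further step. Tried on this step: 96.3 kcal/mol with 3.0 kcal/mol taken off comes to 93.3 kcal/mol; the calculation gives 93.7 kcal/mol: 0.4 kcal/mol off, inside the margin.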